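Bonds to keep track of in `CC(=O)[C@@H:2]1[O:7][CH2:6]1>>CC(=O)[CH2:2][O+:7]=[CH-:6]`: C2-H6 has to form, C6-H6 and C2-C6 have to break, and C6-O7 rises to a double bond. Its class: steps of two public data sets, computed anew, in which bonds between the same elements form, break and change their order in the same pattern. The reactant is an epoxide, a three-membered ring made of two carbons, C2 and C6, and the oxygen O7. C2 carries the acetyl group, which is a carbonyl carbon bearing a methyl group and a carbonyl oxygen, and it carries one hydrogen as well, which makes it the stereocentre as drawn. C6 is the methylene end of the ring, with two hydrogens, and H6 is one of those two. The atoms of the acetyl group have no labels, and none of its bonds changes in this step. The four named atoms are C2, O7, C6 and H6. C2-C6 is a ring bond, so the ring opens as it breaks, and H6 passes from C6 to the ring carbon next to it in the same step. The product, `[CH-:6]=[O+:7][CH2:2]C(C)=O`, is an open chain with the same atoms as the reactant and no net charge. C2 is now a methylene with two hydrogens, the former H6 among them, sitting between the acetyl group and O7, and it is a stereocentre no longer. O7 bears a formal positive charge, and C6 bears a formal negative charge and a single hydrogen. At the saddle point, three of the four named atoms form a ring, and a bond that changes lies outside it. The geometries come from B3LYP-D3(BJ)/def2-SVP; the barriers, electronic energies in the gas phase, count from the minimum at the reactant end of the path. The barrier of this step: 81.1 kcal/mol at B3LYP/def2-SVP; 80.9 kcal/mol at B3LYP-D3(BJ)/def2-SVP; the move, -0.2 kcal/mol. For that change the class's median is -0.3 kcal/mol over 223 steps computed alike; eight of ten lie between -0.6 kcal/mol and +0.2 kcal/mol; this step lies inside that span. Between B3LYP/def2-SVP and B3LYP-D3(BJ)/def2-SVP the class's median move is small, -0.3 kcal/mol: on a next step of this class computed alike it is the allowance that counts: 0.5 kcal/mol around the barrier at B3LYP/def2-SVP with the median added, as in eight of ten or more of these steps. This step's own sum, 80.8 kcal/mol, misses its barrier at B3LYP-D3(BJ)/def2-SVP by 0.1 kcal/mol: within the allowance; taken as it is, the barrier at B3LYP/def2-SVP misses that at B3LYP-D3(BJ)/def2-SVP by 0.2 kcal/mol; this step is one of the 223 steps counted.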